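`COC(=O)[C:2]1=[C:6](OC)[CH2:7][S:8](=O)(=O)[CH2:4]1>>COC(=O)[C:2]([C:6](OC)=[CH2:7])=[CH2:4].O=[S:8]=O`

`COC[C:2]1=[C:6](OC)[CH2:7][S:8](=O)(=O)[CH2:4]1>>COC[C:2]([C:6](OC)=[CH2:7])=[CH2:4].O=[S:8]=O`

Taken from left to right as drawn, each of the two reactions is a cheletropic loss of sulfur dioxide from a 3-sulfolene to a diene.

The single change between the two structures: C2 carries a methoxycarbonyl group in the methoxycarbonyl member and a methoxymethyl group in the methoxymethyl member. In both members the left-hand side is one molecule, a five-membered ring holding a sulfur atom with two oxo oxygens and one carbon-carbon double bond. Round that ring run S8, C4, C2, C6 and C7, back to S8, with the double bond between C2 and C6 and a methoxy group on C6. The right-hand side is two separate molecules: an open-chain diene and sulfur dioxide, which keeps S8 and its two oxygens. C7-S8 and C4-S8 are gone, so the ring is open and the sulfur has no bond to carbon. C2-C4 rises to a double bond, C7-C6 rises to a double bond, and C6-C2 drops to a single bond. The changed group sits on C2 on both sides, directly on an atom whose bonds change: on the left, on a ring carbon one bond from C4 and C6 and two bonds from S8; on the right, on an inner carbon of the diene.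

At neither level is a structure relaxed again: reactants and products stand as optimised at B3LYP-D3(BJ)/def2-SVP; both reaction energies are defined alike: the difference between the separate, relaxed molecules of the two sides, with the left-hand side subtracted; only the level changes; the reaction energies stay electronic and in the gas phase; lower means further towards the negative; at 1.0 kcal/mol or less apart, two reaction energies are too close to call.

At B3LYP-D3(BJ)/def2-SVP the methoxycarbonyl member shows a reaction energy of 6.3 kcal/mol, the methoxymethyl member one of 6.6 kcal/mol: too close to call, the difference being 0.3 kcal/mol.

At ωB97M-V/def2-TZVP, 16.4 kcal/mol is computed as the reaction energy of the methoxycarbonyl member, 15.3 kcal/mol as that of the methoxymethyl member: the methoxymethyl member is lower in reaction energy by 1.1 kcal/mol.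

Run the methoxymethyl member's reaction forwards and the methoxycarbonyl member's backwards, on paper: the energy of that exchange is the methoxymethyl member's reaction energy less the methoxycarbonyl member's.

The step from B3LYP-D3(BJ)/def2-SVP to ωB97M-V/def2-TZVP changes the reaction energy of the methoxycarbonyl member by +10.1 kcal/mol and that of the methoxymethyl member by +8.7 kcal/mol; the difference was +0.3 kcal/mol and becomes -1.1 kcal/mol: a change of 1.4 kcal/mol.

Within the class (397 counted pairs from 293 reactions), by size, reaction energies shift by 9.1 kcal/mol in the median and differences change by 0.7 kcal/mol; eight in ten differences change by no more than 1.5 kcal/mol; a lower member can be named at B3LYP-D3(BJ)/def2-SVP in 300 pairs: at ωB97M-V/def2-TZVP the same member is lower in 269, the other in none, and the call is too close in 31; this pair is one of the pairs counted for the class.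

For one more pair from the class, take the difference at ωB97M-V/def2-TZVP to be its value at B3LYP-D3(BJ)/def2-SVP: within 1.5 kcal/mol of that value eight times out of ten; of the 300 ranked pairs the ranking survives in 269; single reaction energies are shifted at least twice as much, 9.1 kcal/mol against 0.7 kcal/mol in the median; the 1.5 kcal/mol reflects how the differences scatter, not how accurate either level is.

Carried over unchanged, this pair's difference would be off by 1.4 kcal/mol, within the 1.5 kcal/mol allowed; and a ranking is possible at ωB97M-V/def2-TZVP (the methoxymethyl member lower) but not at B3LYP-D3(BJ)/def2-SVP.

How often such an estimate holds was counted on some computed cases of the class; for further cases it may hold less often.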